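`[CH:8]#[N+:3][CH2-:6].C[C:4](C)=[CH2:9]`

Notes to self on this cycloaddition, starting from the bond bookkeeping. Two bonds have to be made: C8-C9 forms and C6-C4 forms. Nothing on the drawn structures is cut outright. The bond C9-C4 is the double bond of the alkene in the starting material, and it drops to a single bond in the ring.

The whole thing, with labels, is `[CH:8]#[N+:3][CH2-:6].C[C:4](C)=[CH2:9]>>C[C:4]1(C)[CH2:6][N:3]=[CH:8][CH2:9]1`. The three-atom partner is `[CH:8]#[N+:3][CH2-:6]`: a chain C8, N3, C6, with a formal positive charge on N3 and a formal negative charge on the methylene carbon C6. The other partner is `C[C:4](C)=[CH2:9]`: C4 carries the two methyl groups, C9 is the plain methylene end. In the product `C[C:4]1(C)[CH2:6][N:3]=[CH:8][CH2:9]1` the ring has five members, going C4, C6, N3, C8, C9 and back to C4. So the carbon with the two methyl groups is joined to the methylene carbon C6, and the methylene end C9 is joined to C8. In the product drawing N3 and C8 share a double bond, and C4 is a quaternary carbon.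

Questions I want answered as I walk the path. Where do the four reacting carbons stand at the start of the stretch, and what is the energy there? How high is the barrier? Where along the stretch does the saddle point lie? Do the two new bonds change as a pair, or does one of them go ahead of the other?

Conventions, so I do not mix things up when I come back to this: by bond order is meant the Wiberg bond order in the IAO basis, by charge the IAO charge. Also, energies are given in electronic energy at B3LYP-D3(BJ)/def2-SVP in the gas phase, unless something else is named, and a barrier is counted from the complex of the two partners.

Start at the reactant end and look at the two gaps between the partners, the one from C8 to C9 and the one from C6 to C4. In the calculation, at 2% of the stretch of the path in which the bonds change the electronic energy at B3LYP-D3(BJ)/def2-SVP in the gas phase is 7.1 kcal/mol above the complex of the two partners, with C8-C9 at 2.72 Å (bond order 0.06), C6-C4 at 2.81 Å (0.05).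

Next thing to look for is the top of the profile. As for its location, the transition state lies at 33% of the stretch of the path in which the bonds change. The climb itself comes out as a barrier in electronic energy above the complex of the two partners at B3LYP-D3(BJ)/def2-SVP in the gas phase that comes to 12.6 kcal/mol. A single point on the same geometry gives a barrier in electronic energy above the complex of the two partners at ωB97M-V/def2-TZVP//B3LYP-D3(BJ)/def2-SVP in the gas phase that comes to 14.6 kcal/mol.

Now move past the saddle point toward the product side and check the same two contacts again, lengths and bond orders side by side, plus where the energy stands relative to the complex. The computed path shows that at 74% of the stretch of the path in which the bonds change the electronic energy at B3LYP-D3(BJ)/def2-SVP in the gas phase is 17.7 kcal/mol below the complex of the two partners, with C8-C9 at 1.93 Å (bond order 0.81), C6-C4 at 2.02 Å (0.76).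

That leaves the question of sequence for the two ring-closing contacts. On that, along the path C8-C9 and C6-C4 change together.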